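Bonds to track in `CC(C)(C)[C:2]([S:7][CH2:1][CH:5]=[CH2:8])=[CH2:4]>>CC(C)(C)[C:2](=[S:7])[CH2:4][CH2:8][CH:5]=[CH2:1]`: C4-C8 forms, S7-C1 breaks. That is the whole list of bonds made or lost outright, one each. Four other bonds change order, and I want them straight, so I walk along the atoms.

The reactant is a sulfide. S7 carries two single bonds, one to C2 and one to C1. C2 also carries the tert-butyl group and a double bond to the methylene end C4. C1 is a methylene joined to C5, and C5 is double-bonded to the other methylene end, C8. Read from one end, the chain runs C4, C2, S7, C1, C5, C8, so the two atoms that have to meet, C4 and C8, are the two ends of that chain.

Then the product as drawn. C2-S7 rises to a double bond: the product is a thioketone. C1-C5 rises to a double bond. C4-C2 drops to a single bond. C5-C8 drops to a single bond. The carbon chain of the product reads C2, C4, C8, C5, C1, with the alkene at its far end. Note the swap in the allyl part: in the reactant C1 holds the sulfur and C8 is the free alkene end; in the product C1 is the free alkene end and C8 holds the link to C4. The tert-butyl group stays on C2, and none of its bonds change. Neither side carries a formal charge.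

All of this happens in the same step, through one saddle point. At that saddle point the reacting atoms form a ring of six atoms, a chair. Next question: how high is it?

No structure was relaxed in a solvent: each number there rests on single points at the gas-phase geometries and is set against the gas phase; energies are electronic, at B3LYP-D3(BJ)/def2-SVP, the barrier counted from the minimum at the reactant end of the path; 0.5 kcal/mol or less counts as about the same. The calculation gives this step a barrier of 18.3 kcal/mol in the gas phase. With the conductor-like model, acetonitrile lowers the barrier by 0.9 kcal/mol; toluene lowers it by 0.4 kcal/mol: the second counts as about the same as in the gas phase. With SMD, acetonitrile lowers the barrier by 1.0 kcal/mol; toluene lowers it by 0.5 kcal/mol: the second counts as about the same as in the gas phase. For each solvent the two continuum models, the conductor-like one and SMD, give barriers within 0.5 kcal/mol of each other. Charges are IAO charges. The labelled atoms are the sulfur S7 and the carbons C1, C2, C4, C5 and C8 as drawn: C4-C8 forms, S7-C1 breaks, C2-S7 and C1-C5 rise to double bonds, and C4-C2 and C5-C8 drop to single bonds. Signs aside, the labelled atoms bear 0.12 e less charge at the transition state than at the reactant end of the path. Take 100 steps computed alike whose labelled atoms bear over 0.10 e less charge, signs aside, at the transition state: acetonitrile in the conductor-like model lowers the barrier in 31 of them, leaves it about the same in 36 and raises it in 33; this step is among the 31 with the lower barrier; in SMD acetonitrile lowers this step's barrier.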